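`C[Si](C)(C)C[C@H:7]1[CH:3]=[C:8](C)[O:1]1>>C[Si](C)(C)C/[CH:7]=[CH:3]/[C:8](C)=[O:1]`

`C[C:8]1=[CH:3][C@@H:7](c2ccncc2)[O:1]1>>C[C:8](/[CH:3]=[CH:7]/c1ccncc1)=[O:1]`

As drawn, from left to right, either reaction is a four-electron ring opening of a 2H-oxete.

Same in both: the ring and what happens to it. Each reactant is a four-membered ring of one oxygen and three carbons, with one carbon-carbon double bond inside it. Labels, for later me: O1 is bonded to C8 and to C7. C8 carries a methyl group and is double-bonded to C3. C3 carries one hydrogen and is singly bonded to C7, which closes the ring. C7 is the saturated ring carbon, a stereocentre with one hydrogen and one substituent. In both reactions O1-C7 breaks, and no bond forms between atoms that were apart. O1-C8 rises to a double bond, C3-C7 rises to a double bond, and C8-C3 drops to a single bond. The one changed group is that substituent, sitting directly on C7, a reacting atom at the broken bond. In the (trimethylsilyl)methyl member it is a methylene carbon bearing a trimethylsilyl group; in the 4-pyridyl member it is a pyridine ring attached through the carbon opposite its nitrogen. Each product is an open-chain methyl ketone, with O1 double-bonded to C8 and the changed group still on C7, now an alkene carbon.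

The numbers compared are electronic energies in the gas phase; the energies at both levels rest on the geometries optimised at B3LYP-D3(BJ)/def2-SVP; at 1.0 kcal/mol or less a gap counts as too close to call; a barrier means, for both members, the height above the reactant at its lowest located minimum.

The (trimethylsilyl)methyl member comes to a barrier of 20.9 kcal/mol at M06-2X/def2-TZVP, the 4-pyridyl member to one of 26.3 kcal/mol: the two lie 5.4 kcal/mol apart, and the (trimethylsilyl)methyl member has the lower barrier.

At ωB97M-V/def2-TZVP one finds a barrier of 18.7 kcal/mol for the (trimethylsilyl)methyl member and of 23.8 kcal/mol for the 4-pyridyl member, a gap of 5.1 kcal/mol with the (trimethylsilyl)methyl member as the lower.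

With the change of level the (trimethylsilyl)methyl member's barrier moves by -2.2 kcal/mol and the 4-pyridyl member's by -2.5 kcal/mol: the gap (the 4-pyridyl member's barrier less the (trimethylsilyl)methyl member's) goes from +5.4 kcal/mol to +5.1 kcal/mol and so moves by 0.3 kcal/mol.

With 368 pairs of 264 reactions of this class counted, the same change of level moves a barrier by 2.6 kcal/mol in the median and a pair's gap by 0.2 kcal/mol, sizes without sign; eight of ten gaps move by 0.4 kcal/mol or less; among the 296 pairs with a called gap at M06-2X/def2-TZVP the order is the same at ωB97M-V/def2-TZVP for 288, the other way round for none and too close to call for 8; this pair is one of those counted.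

When a further pair of the class is taken up, what the gap is at M06-2X/def2-TZVP serves as the estimate at ωB97M-V/def2-TZVP, and 0.4 kcal/mol is what eight of ten keep within; a barrier by itself moves by 2.6 kcal/mol in the median, at least twice as far as a gap (0.2 kcal/mol); these numbers leave aside how near either level comes to the truth.

Worked on this pair: a move of 0.3 kcal/mol, within the 0.4 kcal/mol that eight of ten keep; the order of the two holds, with the (trimethylsilyl)methyl member the lower at M06-2X/def2-TZVP as at ωB97M-V/def2-TZVP.

How often such an estimate holds was counted on some computed cases of the class; for further cases it may hold less often.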